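The step is `c1cncc([C:8]2(c3cccnc3)[N:4]=[N:6][CH2:7][S:2]2)c1>>c1cncc([C-:8](c2cccnc2)[S+:2]=[CH2:7])c1.[N:4]#[N:6]`. The bonds that break are C7-N6 and N4-C8. I read the left side. There is a ring of five atoms: C8, N4, N6, C7 and S2. C8 carries two pyridine rings and is bonded to S2 and N4. C7 is a methylene between N6 and S2. N4 and N6 share a double bond. I read the right side. N4 and N6 leave as dinitrogen, and N6-N4 rises to a triple bond. C7-S2 rises to a double bond. S2 carries a positive formal charge and C8 a negative one.

The step drawn here, read from left to right, is a loss of dinitrogen from a 2,5-dihydro-1,3,4-thiadiazole to a reactive thiocarbonyl ylide, which goes on to a thiirane in the Barton-Kellogg olefination.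

I commit to one set of structures. The saddle point and the minima on both sides were optimised at B3LYP-D3(BJ)/def2-SVP, and each other level is a single point on those geometries. How high is the saddle point above the ring? What does each other level do to that barrier? Where do the two sides of the step stand against each other?

The setting, unless another is named: electronic energy, B3LYP-D3(BJ)/def2-SVP, the gas phase; a barrier is measured from the reactant at its lowest located minimum.

I take the shifts one at a time. I start with the level closest in name.

Going from B3LYP-D3(BJ)/def2-SVP to B3LYP/def2-SVP//B3LYP-D3(BJ)/def2-SVP, in electronic energy in the gas phase, moves the barrier, counted from the reactant at its lowest located minimum, by 0.9 kcal/mol, which counts as about the same.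

Now both parts of the name change.

Going from B3LYP-D3(BJ)/def2-SVP to M06-2X/6-311+G(d,p)//B3LYP-D3(BJ)/def2-SVP, in electronic energy in the gas phase, raises the barrier, counted from the reactant at its lowest located minimum, by 4.6 kcal/mol.

One level remains, with the same basis set as the last one.

Going from B3LYP-D3(BJ)/def2-SVP to ωB97X-D/6-311+G(d,p)//B3LYP-D3(BJ)/def2-SVP, in electronic energy in the gas phase, raises the barrier, counted from the reactant at its lowest located minimum, by 7.2 kcal/mol.

Now I write down the barriers themselves, in the same order of levels, with the geometry's own level at the head. Keeping the structures of the saddle point and of the minima on both sides as B3LYP-D3(BJ)/def2-SVP gave them, the barrier in electronic energy above the reactant at its lowest located minimum in the gas phase is 19.0 kcal/mol at B3LYP-D3(BJ)/def2-SVP, 19.9 kcal/mol at B3LYP/def2-SVP, 23.6 kcal/mol at M06-2X/6-311+G(d,p) and 26.2 kcal/mol at ωB97X-D/6-311+G(d,p).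

My last question is the balance between the ring and the two products. I begin with a reaction energy in electronic energy between the separate, relaxed molecules of the two sides at B3LYP-D3(BJ)/def2-SVP in the gas phase that comes to 2.4 kcal/mol. Next comes a reaction energy in electronic energy between the separate, relaxed molecules of the two sides at B3LYP/def2-SVP//B3LYP-D3(BJ)/def2-SVP in the gas phase that comes to -2.9 kcal/mol. Then I note a reaction energy in electronic energy between the separate, relaxed molecules of the two sides at M06-2X/6-311+G(d,p)//B3LYP-D3(BJ)/def2-SVP in the gas phase that comes to 2.5 kcal/mol. I close on a reaction energy in electronic energy between the separate, relaxed molecules of the two sides at ωB97X-D/6-311+G(d,p)//B3LYP-D3(BJ)/def2-SVP in the gas phase that comes to 5.4 kcal/mol. Outside that comparison, ωB97M-V/def2-TZVP, which benchmarks usually find more accurate, gives this step a reaction energy of -0.1 kcal/mol on the same geometries. In electronic energy the step then lies too near zero to be called uphill or downhill. ωB97M-V/def2-TZVP also gives this step a barrier of 24.5 kcal/mol, though it may overshoot there.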